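The drawn reactant `COC(OC)[C:3]1=[CH:5][CH2:7][O:4][S@@:2](=O)[CH2:1]1` has a six-membered ring, built from C1, S2, O4, C7, C5 and C3. On C3 sits the dimethoxymethyl group, the one substituent on the ring carbons, and a double bond joins C3 to C5. C5 carries one hydrogen. C7 is a methylene carbon between C5 and O4, and C1 is a methylene carbon between C3 and S2. S2 stands between C1 and O4 and carries a second oxygen outside the ring, joined by a double bond.

The reaction as drawn is `COC(OC)[C:3]1=[CH:5][CH2:7][O:4][S@@:2](=O)[CH2:1]1>>COC(OC)[C:3]([CH:5]=[CH2:7])=[CH2:1].O=[S:2]=[O:4]`.

As drawn, from left to right, this step is a retro-hetero-Diels-Alder loss of sulfur dioxide from a sultine to a diene.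

Two bonds break, C1-S2 and C7-O4. Other bonds change their order as well, and bond orders are Wiberg bond orders in the IAO basis. C1-C3 rises to a double bond, C5-C7 rises to a double bond, O4-S2 rises to a double bond, and C3-C5 drops to a single bond. No ring remains on the right of the drawing: C1, C3, C5 and C7 stand as an open chain with the dimethoxymethyl group still on C3, and S2 leaves with both its oxygens. At the transition state the reacting atoms form a ring of six atoms, and its shape is exo.

Energies come in from here on. Unless something else is named, an energy here is an electronic energy at B3LYP-D3(BJ)/def2-SVP in the gas phase, and a barrier is counted from the minimum at the reactant end of the path.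

Where does the transition state lie?

The transition state lies at 40% of the stretch of the path in which the bonds change. The atoms to look at there are C1, S2, C7 and O4: at 40% of the stretch of the path in which the bonds change the electronic energy at B3LYP-D3(BJ)/def2-SVP in the gas phase is 19.0 kcal/mol above the minimum at the reactant end of the path, with C1-S2 at 2.29 Å (bond order 0.42), C7-O4 at 2.02 Å (0.37).

How far have the bond changes come at that saddle point?

Judged by how far the bond changes have come at the transition state, 56% on average (under 40% early, over 60% late), the transition state is central; the per cent of the stretch says where it lies on the way, which is another measure.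

How high is the barrier that the step has to pass?

The climb comes out as a barrier of 19.0 kcal/mol in electronic energy above the minimum at the reactant end of the path at B3LYP-D3(BJ)/def2-SVP in the gas phase. Beside it stands a barrier of 24.9 kcal/mol in electronic energy above the minimum at the reactant end of the path at ωB97M-V/def2-TZVP//B3LYP-D3(BJ)/def2-SVP in the gas phase. The path has a single stage.

What has become of C1-S2 and C7-O4 towards the close of the stretch in which the bonds change?

At 99% of the stretch of the path in which the bonds change the electronic energy at B3LYP-D3(BJ)/def2-SVP in the gas phase is 10.9 kcal/mol above the minimum at the reactant end of the path, with C1-S2 at 2.76 Å (bond order 0.10), C7-O4 at 2.74 Å (0.04).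

The point at 99% of that stretch is not the path's end: its energy stands 2.2 kcal/mol above the minimum at the product end of the path. For the step as drawn, the calculation gives a reaction energy of 8.7 kcal/mol in electronic energy between the minima at the two ends of the path at B3LYP-D3(BJ)/def2-SVP in the gas phase.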